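`NC(=O)[CH2:7]/[CH:2]=[CH:10]\[CH:3]=[CH:9]/[CH:8]=[CH2:4]>>NC(=O)/[CH:7]=[CH:2]/[CH:10]=[CH:3]\[CH:9]=[CH:8]/[CH3:4]`

`COC(OC)[CH2:7]/[CH:2]=[CH:10]\[CH:3]=[CH:9]/[CH:8]=[CH2:4]>>COC(OC)/[CH:7]=[CH:2]/[CH:10]=[CH:3]\[CH:9]=[CH:8]/[CH3:4]`

The two reactions shown share their class: either one, taken from left to right as drawn, is a [1,7]-sigmatropic hydrogen shift.

Same in both members: an open chain of seven carbons running C7, C2, C10, C3, C9, C8, C4, and one set of bond changes along it. On the left-hand side of each reaction stands a chain with three carbon-carbon double bonds, C2-C10, C3-C9 and C8-C4. It ends in a methylene group at C4, and at the other end C7 is a saturated carbon holding H7 and the varied group. On the right-hand side stands a chain that again has three double bonds, now ending in a methyl group at C4, with C7 a double-bonded carbon holding the varied group. H7-C4 is the new bond, and H7-C7 is lost. C7-C2, C10-C3 and C9-C8 each rise to a double bond; C2-C10, C3-C9 and C8-C4 each drop to a single bond. The one changed group: the carbamoyl member has a carbamoyl group on C7, the dimethoxymethyl member a dimethoxymethyl group. On both sides of both reactions that group sits directly on C7, an atom whose bonds change, at the opposite end of the chain from C4.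

The reaction energies compared are electronic ones, from the single level B3LYP-D3(BJ)/def2-SVP; a reaction energy is, for both members, the difference between the reactant and the product, each at its lowest located minimum, left-hand side subtracted from right-hand side; reactants and products keep their gas-phase structures, and the solvent model is applied to these in a single-point calculation; which member has the lower, that is the more negative, reaction energy is said only for differences above 1.0 kcal/mol.

The carbamoyl member's reaction energy in the gas phase amounts to -5.1 kcal/mol, the dimethoxymethyl member's to -1.0 kcal/mol; the carbamoyl member's reaction energy is the lower of the two, by 4.1 kcal/mol.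

For the reaction energy in a conductor-like polarizable continuum model of toluene the calculation returns -5.6 kcal/mol for the carbamoyl member and -1.3 kcal/mol for the dimethoxymethyl member: a difference of 4.3 kcal/mol, and the carbamoyl member lies lower.

Run the dimethoxymethyl member's reaction forwards and the carbamoyl member's backwards, on paper: the energy of that exchange is the dimethoxymethyl member's reaction energy less the carbamoyl member's.

On going from the gas phase to the conductor-like model of toluene the reaction energy of the carbamoyl member shifts by -0.5 kcal/mol, the one of the dimethoxymethyl member by -0.3 kcal/mol; the difference between the two changes by 0.2 kcal/mol, from +4.1 kcal/mol to +4.3 kcal/mol.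

The count for this class covers 140 pairs built from 63 reactions: the median shift of a reaction energy is 0.1 kcal/mol in size, the median change of a difference 0.1 kcal/mol; eight in ten differences change by 0.3 kcal/mol or less; of 90 pairs with a lower member in the gas phase, that member is still the lower in the conductor-like model of toluene in 88, the other one in none, and the call is too close in 2; this pair was itself counted.

For one more pair from the class, carry the difference in the gas phase over unchanged; eight times out of ten the difference in the conductor-like model of toluene lies within 0.3 kcal/mol of that; of the 90 ranked pairs the ranking survives in 88; for a single reaction energy the median shift, 0.1 kcal/mol, is not above the 0.1 kcal/mol by which a difference changes; the counts compare one setting with the other and give no verdict on the continuum model.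

Held against that rule, this pair's difference changes by 0.2 kcal/mol, within the rule's 0.3 kcal/mol; and the carbamoyl member keeps the lower reaction energy from the gas phase to the conductor-like model of toluene.

How often such an estimate holds was counted on some computed cases of the class; for further cases it may hold less often.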